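`CC(C)C[C@@H:8]([C:9](C)=[O:5])[SiH3:2]>>CC(C)C/[CH:8]=[C:9](\C)[O:5][SiH3:2]`

`C[C:9](=[O:5])[C@@H:8](c1ccncc1)[SiH3:2]>>C/[C:9]([O:5][SiH3:2])=[CH:8]\c1ccncc1`

Read from left to right, both reactions drawn here are of one class: each is a 1,3-shift of a silyl group from carbon to oxygen.

The isobutyl member and the 4-pyridyl member share one core: a methyl ketone with carbonyl carbon C9 and carbonyl oxygen O5, and with C8 as the carbon next to C9. C8 carries a silyl group, whose silicon is Si2, and one hydrogen. In both reactions the Si2-O5 bond forms and the Si2-C8 bond breaks. In the same step C8-C9 rises to a double bond and C9-O5 drops to a single bond. The methyl group on C9 stays in place and takes no part in these bond changes.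

The one group that differs is the remaining substituent on C8, so it sits directly on an atom that loses a bond. In the isobutyl member it is an isobutyl group, a branched saturated chain of four carbons joined through its methylene end. In the 4-pyridyl member it is a 4-pyridyl group. That ring has six atoms, one of them nitrogen, and it is joined through the carbon opposite the nitrogen. Each product is a silyl enol ether: O5 carries the silyl group, C9 carries O5 and the methyl group, and C8 carries one hydrogen and the isobutyl or 4-pyridyl group.

The energies in both media rest on the geometries optimised in the gas phase; the kind of energy and the level stay the same throughout: electronic energy, at B3LYP-D3(BJ)/def2-SVP; a gap is called only where it is larger than 1.0 kcal/mol; the two barriers have the same kind of zero: the reactant at its lowest located minimum.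

In the gas phase the calculation gives 30.6 kcal/mol for the isobutyl member and 26.4 kcal/mol for the 4-pyridyl member; between the two lies a gap of 4.2 kcal/mol, the 4-pyridyl member being the lower.

The barriers in a conductor-like polarizable continuum model of acetonitrile are 31.0 kcal/mol for the isobutyl member and 26.1 kcal/mol for the 4-pyridyl member; the 4-pyridyl member's is the lower by 4.9 kcal/mol.

Between the gas phase and the conductor-like model of acetonitrile the two barriers move by +0.4 kcal/mol (the isobutyl member) and -0.3 kcal/mol (the 4-pyridyl member): the gap (the 4-pyridyl member's barrier less the isobutyl member's) goes from -4.2 kcal/mol to -4.9 kcal/mol and so moves by 0.7 kcal/mol.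

With 150 pairs of 150 reactions of this class counted, the same change of medium moves a barrier by 0.7 kcal/mol in the median and a pair's gap by 0.5 kcal/mol, sizes without sign; eight of ten gaps move by 1.0 kcal/mol or less; where the gap is called in the gas phase, in 98 pairs, the order holds in the conductor-like model of acetonitrile in 89, turns in none and is too close to call in 9; the class's count takes in this pair too.

For a further pair of this class, the gap in the conductor-like model of acetonitrile is estimated as the gap in the gas phase, plus or minus 1.0 kcal/mol in eight cases of ten; the barriers themselves move somewhat further: 0.7 kcal/mol in the median against 0.5 kcal/mol, less than twice as far; the 1.0 kcal/mol comes from the spread of the gaps' moves and says nothing of the error of the continuum model.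

Here the gap moves by 0.7 kcal/mol, which is within the allowance of 1.0 kcal/mol; the order of the two holds, with the 4-pyridyl member the lower in the gas phase as in the conductor-like model of acetonitrile.

How often such an estimate holds was counted on some computed cases of the class; for further cases it may hold less often.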